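Question: for the shift of a hydroxyl group from one end of an allylic carbon chain to the other, `C/[C:8](=[CH:4]\N)[C@H:5](C)[OH:2]>>C/[C:8]([C@@H:4](N)[OH:2])=[CH:5]\C`, how does the computed barrier differ between the levels applied to it?

Start with the reactant as drawn, `C/[C:8](=[CH:4]\N)[C@H:5](C)[OH:2]`. The central carbon C8 bears a methyl group and is double-bonded to C4. C4 carries an amino group and one hydrogen. On its other side C8 is single-bonded to C5, a stereocentre that holds a methyl group, a hydrogen and the hydroxyl oxygen O2. In the product, `C/[C:8]([C@@H:4](N)[OH:2])=[CH:5]\C`, the oxygen sits on C4, which now carries both the amino group and the hydroxyl group and has become the stereocentre, while C5 keeps only its methyl group and its hydrogen.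

The bond changes can be read from this. C5-O2 breaks and C4-O2 forms. C8-C4 drops to a single bond, and C5-C8 rises to a double bond. The oxygen keeps its hydrogen throughout. The atoms that take part are O2, C4, C8 and C5, and at the saddle point they form a ring of four atoms.

The saddle point and the minima on both sides of it were optimised at B3LYP-D3(BJ)/def2-SVP in the gas phase; every other level is a single point on those geometries. Three things are open. How high is the climb to this four-membered arrangement? What does the dispersion term contribute to it? What does each further level do to the number?

A convention comes before any energy: barriers are counted from the minimum at the reactant end of the path; unless something else is named they are given in electronic energy, in the gas phase, at B3LYP-D3(BJ)/def2-SVP.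

The dispersion term is taken up at the start: at B3LYP-D3(BJ)/def2-SVP, in electronic energy, the D3(BJ) dispersion term moves the barrier, counted from the minimum at the reactant end of the path, by 0.6 kcal/mol, which counts as about the same.

Next comes another functional with another basis set: in electronic energy in the gas phase, the change from B3LYP-D3(BJ)/def2-SVP to M06-2X/def2-TZVP//B3LYP-D3(BJ)/def2-SVP raises the barrier, counted from the minimum at the reactant end of the path, by 2.8 kcal/mol.

For the remaining level, in electronic energy in the gas phase, the change from B3LYP-D3(BJ)/def2-SVP to ωB97M-V/def2-TZVP//B3LYP-D3(BJ)/def2-SVP lowers the barrier, counted from the minimum at the reactant end of the path, by 1.2 kcal/mol.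

Now the barriers themselves, in the same order of levels: on the geometries optimised at B3LYP-D3(BJ)/def2-SVP, the saddle point's and those of the minima on both sides, the barrier in electronic energy above the minimum at the reactant end of the path in the gas phase comes to 57.0 kcal/mol at B3LYP-D3(BJ)/def2-SVP, 57.6 kcal/mol at B3LYP/def2-SVP, 59.8 kcal/mol at M06-2X/def2-TZVP and 55.8 kcal/mol at ωB97M-V/def2-TZVP.

What remains is the energy difference between the two amino alcohols. At the geometry's own level the calculation gives a reaction energy of 1.6 kcal/mol in electronic energy between the minima at the two ends of the path at B3LYP-D3(BJ)/def2-SVP in the gas phase. With the dispersion term left out, the result is a reaction energy of 1.4 kcal/mol in electronic energy between the minima at the two ends of the path at B3LYP/def2-SVP//B3LYP-D3(BJ)/def2-SVP in the gas phase. The third level yields a reaction energy of 1.2 kcal/mol in electronic energy between the minima at the two ends of the path at M06-2X/def2-TZVP//B3LYP-D3(BJ)/def2-SVP in the gas phase. The fourth level completes the set with a reaction energy of 0.7 kcal/mol in electronic energy between the minima at the two ends of the path at ωB97M-V/def2-TZVP//B3LYP-D3(BJ)/def2-SVP in the gas phase.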